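`FC(F)[C:1]#[N+:2][S-:4].C[C:3](C)=[N:8]C(F)(F)F`

Watch two pairs of atoms, C1 with C3 and S4 with N8, as you read this reaction: `FC(F)[C:1]#[N+:2][S-:4].C[C:3](C)=[N:8]C(F)(F)F>>C[C:3]1(C)[C:1](C(F)F)=[N:2][S:4][N:8]1C(F)(F)F`. As drawn, from left to right, this step is a 1,3-dipolar cycloaddition of a nitrile sulfide to an imine. This way round is one of two ways in which these two partners could add; calculation alone does not settle which way such partners take in an experiment.

Which bonds do you have to make? C1-C3 forms, and S4-N8 forms. Which bonds are gone? No bond is lost outright, but C1-N2 drops to a double bond and C3-N8 drops to a single bond.

Now, what are the molecules? On the left you have a nitrile sulfide: C1 carries a difluoromethyl group and a triple bond to N2, N2 bears a formal positive charge, and S4, bonded to N2 at the end of the chain, bears a formal negative charge. Its partner is an imine: C3 carries two methyl groups and a double bond to N8, and N8 carries a trifluoromethyl group.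

What do you get on the right? You get one molecule with no formal charges, built around a ring of five atoms. The chain C1, N2, S4 and the pair C3, N8 make up that ring. What does each reacting atom hold there? C3 has four single bonds, to two methyl carbons, C1 and N8. N8 has three single bonds, and S4 has two and carries no substituent.

Reaction energies are differences between the separate, relaxed molecules of the two sides; the comparison is of electronic energies in the gas phase; one set of geometries, optimised at B3LYP-D3(BJ)/def2-SVP, serves both levels. From M06-2X/def2-TZVP to ωB97M-V/def2-TZVP this step's reaction energy goes from -36.7 kcal/mol to -41.5 kcal/mol, a shift of -4.8 kcal/mol. Within the class, over 69 counted steps, shifts run from -5.3 kcal/mol to -3.7 kcal/mol in eight cases of ten, with a median of -4.5 kcal/mol; this step, not one of those counted, lies inside that span. On a further step of the class, the reaction energy at ωB97M-V/def2-TZVP is estimated as the one at M06-2X/def2-TZVP less 4.5 kcal/mol, allowing 0.8 kcal/mol, that span's farthest reach from its median; the margin tells how well the one level can stand in for the other in this class, not how accurate either is. On this step: -36.7 kcal/mol less 4.5 kcal/mol gives -41.2 kcal/mol; the calculation at ωB97M-V/def2-TZVP has -41.5 kcal/mol, a gap of 0.3 kcal/mol, inside the margin.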